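Start with what sits on the reacting atoms in `C[C:5](C)=[N+:7]=[N-:6].CC[CH:8]=[C:3](C)C>>CC[C@H:8]1[N:6]=[N:7][C:5](C)(C)[C:3]1(C)C`. On the left, C5 carries two methyl groups and is double-bonded to N7, and N7 is bonded to the terminal N6. In the alkene, C3 carries two methyl groups, while C8 carries an ethyl group and one hydrogen. Which new bonds must you draw? C5-C3 forms and N6-C8 forms, so a ring of five atoms closes. C3-C8 drops to a single bond and C5-N7 drops to a single bond. In the product, C5 and C3 are neighbours in the ring, each with two methyl groups. The step drawn here, read from left to right, is a 1,3-dipolar cycloaddition of a diazo compound to an alkene.

How high should the climb be? The forecaster reasoned that an alkyl alkene would be a poor acceptor for the diazo carbon. It reasoned that the methyl groups and the ethyl group would push electron density into the double bond. It expected a poor orbital match and a barrier above that of a simple unsubstituted pair. The forecaster pictured two carbons with two methyl groups each having to approach closely, and it expected a further rise of the transition state from that.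

And the energy released? The forecaster argued that two new sigma bonds in place of two pi bonds should make the step clearly downhill. It expected the two adjacent fully substituted carbons to erode that gain, and it expected the net change to remain downhill.

Now turn to the calculation. Energies are given in electronic energy at ωB97M-V/def2-TZVP//B3LYP-D3(BJ)/def2-SVP in the gas phase and a barrier is counted from the separated molecules, unless something else is named. For this saddle point the calculation finds a barrier that comes to 17.5 kcal/mol above the separated molecules, in electronic energy at ωB97M-V/def2-TZVP//B3LYP-D3(BJ)/def2-SVP in the gas phase. The blind forecast of 27.0 kcal/mol for the barrier in electronic energy above the separated molecules at ωB97M-V/def2-TZVP//B3LYP-D3(BJ)/def2-SVP in the gas phase was 9.5 kcal/mol too high.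

From where do you count? The two partners also form a complex, which gives you a second place to start. Start there and you get a barrier that comes to 21.4 kcal/mol above the complex of the two partners, in electronic energy at ωB97M-V/def2-TZVP//B3LYP-D3(BJ)/def2-SVP in the gas phase. How far apart do the two zeros lie? Counted from the complex of the two partners the barrier in electronic energy at B3LYP-D3(BJ)/def2-SVP in the gas phase is 5.1 kcal/mol higher than counted from the separated molecules. Keep basis-set superposition in mind: with a double-zeta basis, partners that sit close use each other's basis functions, so the complex and the saddle point both come out a few kcal/mol too low relative to the separated molecules.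

Now keep the geometries and change the method. On the geometries optimised at B3LYP-D3(BJ)/def2-SVP, the saddle point's and those of the minima on both sides, the barrier in electronic energy above the separated molecules in the gas phase comes to 14.1 kcal/mol at B3LYP-D3(BJ)/def2-SVP, 24.6 kcal/mol at B3LYP/6-31G(d), 15.9 kcal/mol at M06-2X/6-311+G(d,p), 17.1 kcal/mol at ωB97X-D/def2-SVP and 17.5 kcal/mol at ωB97M-V/def2-TZVP. What does each change amount to, one at a time? Set against B3LYP-D3(BJ)/def2-SVP, B3LYP/6-31G(d)//B3LYP-D3(BJ)/def2-SVP raises the barrier, counted from the separated molecules, by 10.5 kcal/mol; both barriers are in electronic energy in the gas phase. Next, set against B3LYP-D3(BJ)/def2-SVP, M06-2X/6-311+G(d,p)//B3LYP-D3(BJ)/def2-SVP raises the barrier, counted from the separated molecules, by 1.8 kcal/mol; both barriers are in electronic energy in the gas phase. And set against B3LYP-D3(BJ)/def2-SVP, ωB97X-D/def2-SVP//B3LYP-D3(BJ)/def2-SVP raises the barrier, counted from the separated molecules, by 3.0 kcal/mol; both barriers are in electronic energy in the gas phase.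

Where does the step lead? The step has a reaction energy of -41.3 kcal/mol between the separate, relaxed molecules of the two sides, in electronic energy at ωB97M-V/def2-TZVP//B3LYP-D3(BJ)/def2-SVP in the gas phase. The blind forecast of -29.0 kcal/mol for the reaction energy in electronic energy between the separate, relaxed molecules of the two sides at ωB97M-V/def2-TZVP//B3LYP-D3(BJ)/def2-SVP in the gas phase was 12.3 kcal/mol too high. Its path shows a reaction energy of -35.6 kcal/mol between the minima at the two ends of the path, in electronic energy at ωB97M-V/def2-TZVP//B3LYP-D3(BJ)/def2-SVP in the gas phase. You also meet a reaction energy of -26.2 kcal/mol between the minima at the two ends of the path, in electronic energy at B3LYP-D3(BJ)/def2-SVP in the gas phase.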